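What strikes a forecaster first, looking at bare structures with nothing else to go on? Here they are: `CC[N:1]=[N+:8]=[N-:9].C[C:7](C(=O)C(F)(F)F)=[CH2:3]>>CC[N:1]1[N:8]=[N:9][CH2:3][C@:7]1(C)C(=O)C(F)(F)F`. The step drawn here, read from left to right, is a 1,3-dipolar cycloaddition of an azide to an alkene. Partner A is `CC[N:1]=[N+:8]=[N-:9]`, which bears N1, N8 and N9, and partner B is `[CH2:3]=[C:7](C)C(=O)C(F)(F)F`, which bears C3 and C7. You can read the essentials off the drawing. C7 carries a methyl group and a trifluoroacetyl group, C3 is a methylene end, N1 carries the ethyl group and N9 is the terminal nitrogen. Two bonds form, N1-C7 and N9-C3, and a five-membered ring closes.

The forecaster reasoned at once that the trifluoromethyl ketone on C7 would pull electron density out of the double bond and make C3 the electrophilic end. It reasoned, mistakenly, that N9 would carry the nucleophilic character of the azide, whose nucleophilic end is in fact the substituted nitrogen, N1. On the forecaster's premise, the N9-C3 interaction should be the more advanced one. The forecaster argued that C7 would become quaternary and that the approach of N1 to it would be hindered. It expected N1-C7 to stay the longer of the two forming bonds at the transition state.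

And the barrier? The forecaster reasoned that the trifluoroacetyl group would lower it by narrowing the frontier gap. It expected the methyl group on C7 and the ethyl group on N1 to add some cost. It expected the lost conjugation between alkene and carbonyl to offset part of the gain. Finally, the forecaster judged that long forming bonds and an alkene already pyramidalised would place the transition state in the central region.

Now turn to the calculation. The saddle point carries a single imaginary frequency of 390i cm-1. How long are the forming bonds there? The optimised structure has N1-C7 at 2.17 Å at the transition state. The forecast of 2.45 Å for N1-C7 is 0.28 Å longer than the calculated value. Turn to the other bond and you find N9-C3 at 1.99 Å. The forecast of 2.15 Å for N9-C3 is 0.16 Å longer than the calculated value. In the finished ring you meet N1-C7 at 1.47 Å at the product end of the path and N9-C3 at 1.48 Å.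

How far have these bonds come? Charges are IAO charges and bond orders are Wiberg bond orders in the IAO basis, at B3LYP-D3(BJ)/def2-SVP. At the saddle point you read N1-C7 with a bond order of 0.28 at the transition state and N9-C3 with a bond order of 0.46. N1-C7 stands at 30% of its change in bond order, and N9-C3 stands at 46% of its change in bond order. The two forming bonds have made 38% of their change in bond order on average. Elsewhere among the reacting atoms you find C7-C3 with a bond order of 1.42, beside N1-N8 with a bond order of 1.46 and N8-N9 with a bond order of 2.01. So where does this transition state sit on the path? The blind forecast that the transition state would be central does not hold: the saddle point is early. And how do the two forming bonds compare? N9-C3 is further along than N1-C7 at the transition state. Of the stretching of the two forming bonds in the imaginary mode, N9-C3 makes up 72%. Along the path the bonds change in one stage.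

Now you need energies, and what follows is electronic energy at M06-2X/def2-TZVP on geometries from B3LYP-D3(BJ)/def2-SVP in the gas phase wherever nothing else is named, with each barrier counted from the complex of the two partners. What does it cost to bend the two molecules into their saddle-point shapes? The electronic distortion energy of partner B at B3LYP-D3(BJ)/def2-SVP in the gas phase, 8.6 kcal/mol, is smaller than that of partner A, 24.1 kcal/mol. Set beside these stands an electronic interaction energy of -23.5 kcal/mol between the two distorted partners at the transition state at B3LYP-D3(BJ)/def2-SVP in the gas phase. For the two ends of the path, the calculation has a -16.6 kcal/mol reaction energy in electronic energy between the minima at the two ends of the path at M06-2X/def2-TZVP//B3LYP-D3(BJ)/def2-SVP in the gas phase.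

How high is the climb? Two figures describe it. One is a barrier of 9.1 kcal/mol in electronic energy above the separated molecules at B3LYP-D3(BJ)/def2-SVP in the gas phase. The other is a barrier of 24.8 kcal/mol in electronic energy above the complex of the two partners at M06-2X/def2-TZVP//B3LYP-D3(BJ)/def2-SVP in the gas phase. The blind forecast of 20.0 kcal/mol for the barrier in electronic energy above the complex of the two partners at M06-2X/def2-TZVP//B3LYP-D3(BJ)/def2-SVP in the gas phase lies 4.8 kcal/mol under the calculated value.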